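What could the forecaster see? It had the structures, the bonds that change, the level and the medium. It had no number of the calculation. I start from the same place and write the step down: `O=C(C(F)(F)F)[C:3](COC/[CH:5]=[CH:8]/[CH:1]=[CH2:6])=[CH2:2]>>O=C(C(F)(F)F)[C@@:3]12COC[C@H:5]1[CH:8]=[CH:1][CH2:6][CH2:2]2`.

The step drawn here, read from left to right, is an intramolecular Diels-Alder reaction.

I read the atoms off the drawing. C5, C8, C1 and C6 stand in a row, with double bonds at C8-C5 and C6-C1. That is the four-carbon unit. The other partner is the double bond C2-C3, and C2 is a methylene end. C3 carries a carbonyl group, and that carbonyl bears a trifluoromethyl group. A chain of methylene, oxygen and methylene links C3 to C5.

Now the bonds. Two bonds form, C6-C2 and C5-C3. C1-C8 rises to a double bond. C6-C1, C8-C5 and C2-C3 each drop to a single bond.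

I check the product. It has a six-membered carbocycle fused to a five-membered ring that holds the oxygen. C3 ends as a quaternary carbon carrying the ketone. C5 keeps its one hydrogen. C6 and C2 end as methylene groups.

I take the forecaster's reasoning next, in its own order. The forecaster reasoned that the ketone on C3 made this double bond strongly electron-poor. It judged the terminal methylene C2 the most electrophilic carbon of that partner. It judged the unsubstituted end C6 the most nucleophilic carbon of the other. The forecaster expected C6-C2 to be well advanced at the transition state. It expected C5-C3 to lag considerably because that bond joins two substituted carbons and creates a quaternary centre. It thought the short tether would limit how closely C5 could approach C3. So the forecaster expected a short C6-C2 and a long C5-C3 at the saddle point.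

The height came next for the forecaster. It expected help from the trifluoromethyl ketone and from the entropic advantage of a ring closure inside one molecule. It expected a penalty from the new quaternary carbon and from the closing five-membered ring. It concluded that these would balance at one figure for the free-energy barrier. The forecaster inferred an early transition state because one bond should still be long and the other only moderately formed.

Now the calculation, one question at a time. Is there a proper saddle point? The optimised structure has a single imaginary frequency of 382i cm-1.

How long is the bond at the methylene ends? The calculation has C6-C2 measuring 2.17 Å at the transition state. The forecast of 2.12 Å for C6-C2 was 0.05 Å too short, which counts as a hit.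

I move to the other new bond. The same structure has C5-C3 measuring 2.41 Å. The forecast of 2.60 Å for C5-C3 was 0.19 Å too long.

I want a yardstick for both distances, so I go to the far end. There I find C6-C2 measuring 1.55 Å at the product end of the path, with C5-C3 measuring 1.55 Å.

Energies now. Barriers are counted from the reactant at its lowest located minimum; unless something else is named they are given in free energy (harmonic, 1 M), in the gas phase, at B3LYP-D3(BJ)/def2-SVP. The step as a whole comes with a reaction energy of -18.8 kcal/mol in free energy (harmonic, 1 M) between the separate, relaxed molecules of the two sides at B3LYP-D3(BJ)/def2-SVP in the gas phase.

How high is the climb? The calculation gives a barrier of 24.1 kcal/mol in free energy (harmonic, 1 M) above the reactant at its lowest located minimum at B3LYP-D3(BJ)/def2-SVP in the gas phase. The blind forecast of 20.0 kcal/mol for the barrier in free energy (harmonic, 1 M) above the reactant at its lowest located minimum at B3LYP-D3(BJ)/def2-SVP in the gas phase was 4.1 kcal/mol too low.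

One question remains: what does the saddle point look like? I need a measure for it. By bond order is meant the Wiberg bond order in the IAO basis, by charge the IAO charge. The two new bonds stand at C6-C2 with a bond order of 0.42 at the transition state and C5-C3 with a bond order of 0.20. In the four-carbon unit I find C1-C8 with a bond order of 1.33, C6-C1 with a bond order of 1.49 and C8-C5 with a bond order of 1.56. The partner bearing the ketone has C2-C3 with a bond order of 1.44.

I look at the motion too. Of the stretching of the two forming bonds in the imaginary mode, C6-C2 makes up 79%. The structure comes with a synchronicity of 0.66 at the transition state. The path has a single stage.

Last comes the progress of each new bond. C6-C2 has made 42% of its change in bond order at the transition state, and C5-C3 has made 20% of its change in bond order. The two forming bonds have made 31% of their change in bond order on average. The blind forecast that the transition state would be early holds: the saddle point is early.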